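`c1(C([c:3]2nn(n[c:1]2[NH:6][C:5]([CH2:2]C#N)=[O:4])-c2ccccc2)=O)c2ccccc2n(c1)C`

A phenyl ring sits on the central nitrogen of a triazole, and the triazole carbon C3 carries a ketone carbonyl that leads to an indole whose ring nitrogen bears a methyl group. The neighbouring triazole carbon C1 holds N6, the nitrogen of a cyanoacetyl amide. The structure is `c1(C([c:3]2nn(n[c:1]2[NH:6][C:5]([CH2:2]C#N)=[O:4])-c2ccccc2)=O)c2ccccc2n(c1)C`. The moving part is C5-N6, the link between N6 and the carbonyl carbon that bears O4 and the cyanomethyl carbon C2. No bond forms or breaks: this is a turn around the bond from carbon to nitrogen in an N-aryl amide. At the outset C1 stands on the side of O4, and at the finish H6 does. Energies and geometries were produced by OrbMol v2, a neural network potential.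

The forecaster read the start as an ordinary secondary amide, with the triazole on the oxygen side and H6 pointing away from O4. H6 also reached toward the ketone carbonyl on C3, and this hydrogen-bonded ring was judged to hold the start flat and deep, while O4 facing a triazole nitrogen gave a little of that back through lone-pair repulsion. Turning about C5-N6 was seen to remove the overlap between the nitrogen lone pair and the carbonyl, but that lone pair was already partly drawn into the electron-poor triazole, which left less amide resonance to lose than in a simple alkyl amide. The cyanomethyl group was thought to pull electrons and push back only slightly, with little bulk. At the saddle the forecaster pictured the acyl plane standing roughly perpendicular and N6 pyramidalised, with H6 staying largely near the ketone oxygen, at a modest cost for a weakened hydrogen bond. It settled on a barrier somewhat below the alkyl amide case, and on an axis stretched almost to a single bond, as the pyramidal nitrogen no longer donated to C5.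

Gas-phase electronic energy is meant, measured from the starting form, where nothing else is named. The computation returns a barrier of 12.4 kcal/mol in electronic energy. The barrier comes from a single starting conformer. The same path yields 12.9 kcal/mol as the free energy of activation at 298 K (low modes treated after Grimme). For the barrier in electronic energy the forecast stood at 15.5 kcal/mol, 3.1 kcal/mol too high. The end lies at -0.9 kcal/mol in electronic energy against the start, which counts as level. In free energy at 298 K, the end minus the start is -0.9 kcal/mol. C5-N6 is 1.37 Å at the outset, 1.44 Å at the top and 1.38 Å at the finish. For the axis at the saddle point the guess, 1.44 Å, equals what was computed. The angle sum at N6 is 360° at the outset, about 340° at the top and 360° at the finish. The dihedral angle O4-C5-N6-H6 reads 69° at the top, against about 180° at the outset and about 0° at the finish. The dihedral angle O4-C5-N6-C1 runs from about 0° at the outset to -63° at the top and to about 180° at the finish. At the top both groups on N6 lean toward O4, one on each face of the carbonyl plane. The twist about C1-N6 (zero when flat) is about 0° at the outset, about 35° at the top and about 5° at the finish. C5-O4 comes to 1.19 Å at the top, against 1.20 Å at the outset and 1.21 Å at the finish. Just one of the two ways over the top was computed. At the outset C5-C2 is 1.53 Å, at the top 1.52 Å, at the finish 1.52 Å. The potential imitates ωB97M-V/def2-TZVPD.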